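`FC(F)(F)[C:7]1=[C:2](Oc2ccccc2)[C@@H:5]2CC[C@H:4]1[C:6]2=[O:8]`

Let us start at the double bond of this bicyclic ketone. C7 carries the trifluoromethyl group and C2 carries the phenoxy group, and C7 and C2 are the two carbons of that double bond. C7 is bonded to C4, C2 is bonded to C5, and C4 and C5 are the two bridgehead carbons. Each bridgehead also holds on to C6, the carbonyl carbon with O8 on it, and the remaining bridge between them is made of two methylene carbons. Now let us write the step out in full, with the labels on the atoms that take part: `FC(F)(F)[C:7]1=[C:2](Oc2ccccc2)[C@@H:5]2CC[C@H:4]1[C:6]2=[O:8]>>[O+:8]#[C-:6].FC(F)(F)[C:7]1=[CH:4]CC[CH:5]=[C:2]1Oc1ccccc1`. The step drawn here, read from left to right, is a cheletropic loss of carbon monoxide from a cyclic ketone to a diene.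

Reading the right-hand side against the left, we can list what has to change. C5-C6 breaks and C4-C6 breaks, so C6 leaves the ring system with O8 still on it. C5-C2 rises to a double bond and C7-C4 rises to a double bond, while C2-C7 drops to a single bond. C6-O8 is drawn double in the ketone and triple in the carbon monoxide. The ring that stays behind in the diene is six-membered, with the trifluoromethyl group and the phenoxy group on neighbouring carbons.

Several things stay open on the board, and we take them one at a time as we walk the path from the ketone towards the diene. For the walk, the level is B3LYP-D3(BJ)/def2-SVP in the gas phase and the energies are given in electronic energy, unless something else is named; a barrier is counted from the minimum at the reactant end of the path. Also, by bond order is meant the Wiberg bond order in the IAO basis.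

We keep our eyes on C6 and its two bonds, C5-C6 and C4-C6. In the calculation, 1% into the stretch of the path in which the bonds change, the electronic energy at B3LYP-D3(BJ)/def2-SVP in the gas phase stands at 9.0 kcal/mol above the minimum at the reactant end of the path; C5-C6 is 1.65 Å long (bond order 0.83), C4-C6 is 1.58 Å long (0.89).

How high is the summit of this path? The calculation finds a 33.7 kcal/mol barrier in electronic energy above the minimum at the reactant end of the path at B3LYP-D3(BJ)/def2-SVP in the gas phase. Right beside it stands a 36.8 kcal/mol barrier in electronic energy above the minimum at the reactant end of the path at ωB97M-V/def2-TZVP//B3LYP-D3(BJ)/def2-SVP in the gas phase.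

Where on the path does the transition state lie? The transition state lies at 50% of the stretch of the path in which the bonds change, and judged by how far the bond changes have come, the transition state is central.

How many stages does the path have? The path has a single stage.

And do C5-C6 and C4-C6 change together or one after the other? C5-C6 is half changed at 43% of the stretch of the path in which the bonds change, and C4-C6 is half changed at 47% of that stretch.

Back to C6 and the bridgeheads C4 and C5. Along the computed path, 98% into the stretch of the path in which the bonds change, the electronic energy at B3LYP-D3(BJ)/def2-SVP in the gas phase stands at 19.0 kcal/mol above the minimum at the reactant end of the path; C5-C6 is 2.64 Å long (bond order 0.06), C4-C6 is 2.62 Å long (0.05). At 98% of that stretch the path is not yet at its end: the energy there lies 13.4 kcal/mol above the minimum at the product end of the path. For the step as drawn, the calculation gives a reaction energy of 5.6 kcal/mol in electronic energy between the minima at the two ends of the path at B3LYP-D3(BJ)/def2-SVP in the gas phase.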